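Which bonds have to be made and broken, label by label, in `O=[c:4]1[o:1][n:8][c:2](-[c:7]2cccc(-c3cccc(F)c3)c2)[o:9]1>>O=[C:4]=[O:1].Fc1cccc(-c2ccc[c:7]([N:8]=[C:2]=[O:9])c2)c1`?

As drawn, from left to right, this step is a loss of carbon dioxide from a dioxazolone to an isocyanate (the Lossen type).

One bond has to form, C7-N8, and three have to break: C7-C2, N8-O1 and C4-O9. To see where these lie, walk around the molecule on the left. Its five-membered ring runs from C4 to O1, N8, C2 and O9, and back to C4. C4 is the carbonyl carbon: it carries an oxygen outside the ring and is bonded to both ring oxygens, O1 and O9. O1 links C4 to N8, and O9 links C4 to C2. N8 stands between O1 and C2 and bears no substituent. C2 bears the aromatic group through C7. C7 is a carbon of a benzene ring, and at the position meta to C7 this ring carries a second benzene ring. That second ring has a fluorine meta to the link between the two rings. Apart from C7, no atom of either benzene ring has a bond among the changes.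

Now take the changes in the ring. Breaking N8-O1 and C4-O9 opens it at two places and divides it into two fragments: C4 with O1 and the carbonyl oxygen, and N8 with C2 and O9. Breaking C7-C2 parts the aromatic group from C2, and the new bond C7-N8 joins that group to the nitrogen.

On the right stand two molecules. O1-C4 rises to a double bond, and C4 now bears two doubly bonded oxygens: this is the carbon dioxide. C2-O9 rises to a double bond, C2 now bears just two atoms, N8 and O9, and N8 bears the aromatic group through C7.

B3LYP-D3(BJ)/def2-SVP for energies, geometries and harmonic frequencies alike, an ideal gas at 298.15 K and 1 atm; in this class one molecule passes through the saddle point, and barriers count from the reactant at its lowest located minimum.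

From electronic to Gibbs free energy a barrier adds three changes: zero-point energy, thermal enthalpy, and entropy times minus the temperature.

42.3 kcal/mol in electronic energy, 37.5 kcal/mol in free energy: a correction of -4.8 kcal/mol.

One molecule keeps its translation and nearly all its rotation: the entropy term alone comes to -2.3 kcal/mol.

In the 233 reactions counted for this class the median correction is -4.2 kcal/mol, four in five from -4.8 kcal/mol to -3.7 kcal/mol; here it lies at the lower end of that range.

A margin of 0.6 kcal/mol around the electronic barrier less 4.2 kcal/mol took in at least four in five of these reactions: keep it for a further reaction.

Here: 38.1 kcal/mol with the median correction, 37.5 kcal/mol by the calculation: 0.6 kcal/mol apart, inside the margin.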